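`COC[C:1]#[N+:7][S-:8].CS[CH:4]=[CH2:9]>>COC[C:1]1=[N:7][S:8][C@H:4](SC)[CH2:9]1`

`Fc1ccccc1[C:1]#[N+:7][S-:8].CS[CH:4]=[CH2:9]>>CS[C@H:4]1[S:8][N:7]=[C:1](c2ccccc2F)[CH2:9]1`

Taken from left to right as drawn, the one reaction is a 1,3-dipolar cycloaddition of a nitrile sulfide to an alkene and so is the other.

In the methoxymethyl member and the 2-fluorophenyl member alike, the left-hand side pairs a nitrile sulfide with methyl vinyl sulfide. The nitrile sulfide holds the chain C1, N7, S8, with a triple bond C1-N7, a formal positive charge on N7 and a formal negative charge on S8. In methyl vinyl sulfide, C4 bears the methylthio group and is double-bonded to the methylene end C9. On the right-hand side of each reaction stands one neutral molecule, a five-membered ring containing one nitrogen and one sulfur atom. Two bonds are new there: C1-C9 forms and S8-C4 forms, which closes the ring through C1, N7, S8, C4 and C9. C9-C4 drops to a single bond, and C1-N7 stands as a double bond. The changed group sits on C1, an atom whose bonds change, on both sides of the arrow. In the methoxymethyl member, a methylene carbon joins C1 and carries the methoxy oxygen. In the 2-fluorophenyl member, a benzene ring joins C1 through one ring carbon, and the fluorine stands on the neighbouring ring carbon.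

Reaction energies are ranked with their signs, the more negative being the lower, and not ranked at 1.0 kcal/mol or less apart; at neither level is a structure relaxed again: reactants and products stand as optimised at B3LYP-D3(BJ)/def2-SVP; the reaction energies compared are electronic ones, for the gas phase; both reaction energies are defined alike: the difference between the separate, relaxed molecules of the two sides, with the left-hand side subtracted.

At B3LYP-D3(BJ)/def2-SVP, -48.7 kcal/mol is computed as the reaction energy of the methoxymethyl member, -45.1 kcal/mol as that of the 2-fluorophenyl member: the methoxymethyl member is lower in reaction energy by 3.6 kcal/mol.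

For the reaction energy at ωB97M-V/def2-TZVP the calculation returns -54.9 kcal/mol for the methoxymethyl member and -52.2 kcal/mol for the 2-fluorophenyl member; the two differ by 2.7 kcal/mol, with the methoxymethyl member the lower.

The difference, the 2-fluorophenyl member's reaction energy less the methoxymethyl member's, is what a formal exchange would cost or give: the 2-fluorophenyl member's reaction forwards together with the methoxymethyl member's backwards.

The methoxymethyl member's reaction energy shifts by -6.2 kcal/mol between B3LYP-D3(BJ)/def2-SVP and ωB97M-V/def2-TZVP; the 2-fluorophenyl member's shifts by -7.1 kcal/mol; the difference reads +3.6 kcal/mol at B3LYP-D3(BJ)/def2-SVP and +2.7 kcal/mol at ωB97M-V/def2-TZVP and so changes by 0.9 kcal/mol.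

For 1,131 pairs from 621 reactions of the class, a reaction energy shifts by 7.4 kcal/mol in the median, a difference by 0.5 kcal/mol (sizes only); eight in ten differences change by 1.1 kcal/mol at most; 879 pairs can be ranked at B3LYP-D3(BJ)/def2-SVP, and at ωB97M-V/def2-TZVP the ranking is unchanged in 798, reversed in none and lost, as too close, in 81; that count includes this pair.

Given a further pair from this class, estimate the difference at ωB97M-V/def2-TZVP by the one at B3LYP-D3(BJ)/def2-SVP; eight times out of ten the two lie within 1.1 kcal/mol; the ranking is kept in 798 of 879 ranked pairs; for a single reaction energy the median shift is 7.4 kcal/mol, two times the difference's 0.5 kcal/mol or more; what is measured is the change of level, not the error of either level.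

This pair's own difference changes by 0.9 kcal/mol between the two settings, within the rule's 1.1 kcal/mol; the ranking is the same both times: the methoxymethyl member lies lower at B3LYP-D3(BJ)/def2-SVP and at ωB97M-V/def2-TZVP.

How often such an estimate holds was counted on some computed cases of the class; for further cases it may hold less often.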